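Student: How would somebody who sees only the structures size up this ethyl shift, and how high does the barrier come out in the calculation?

Tutor: The forecaster thought at once of a shift of an alkyl group between neighbouring atoms. Let me set down what the drawing shows, and then go on with that reasoning. The reactant is `C[CH2:5][N:1](/[N:2]=[NH+]/O)[CH2-:9]` and the product is `C[CH2:5][CH2:9]/[N:1]=[N:2]/NO`. In the reactant N1 carries the ethyl group through C5, the anionic methylene C9, and N2. The C5-N1 bond breaks and the C9-C5 bond forms, so the product has a straight propyl chain on N1. The formal charges of the reactant are gone in the product.

The forecaster pictured C5 passing through a bridged arrangement, partly bonded to both N1 and C9. It reasoned that such a shift of a saturated carbon is electronically awkward, so both partial bonds should be stretched beyond their normal lengths. The forecaster expected the carbon-carbon contact to be the longer of the two, since carbon-carbon bonds are longer than carbon-nitrogen bonds and the new bond would be only partly made. On the energy, the forecaster mistook C9, which is really the carbon end of a delocalised azomethine imine, for an unstabilised carbanion, and argued that such a carbanion should ease the climb. It thought that the cancelling of the charges would pull the reaction forward and would keep the saddle point from lying late. Weighing the awkward shift against these two presumed helps, the forecaster guessed a middling barrier and a transition state of central character.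

Now to the optimised structures, and the geometry comes before the energy. C5, N1 and C9 form a three-membered ring at the saddle point. The bond that is given up starts as C5-N1 at 1.49 Å at the reactant end of the path, and the saddle point has C5-N1 at 2.10 Å at the transition state. The forecast of 2.05 Å for C5-N1 was 0.05 Å too short, which counts as a hit. The new contact appears as C9-C5 at 2.34 Å, on its way to C9-C5 at 1.53 Å at the product end of the path. For this distance, the blind forecast of 2.25 Å for C9-C5 at the transition state was 0.09 Å too short, which counts as a hit.

How far have the two bonds come at that point? A word on conventions: the bond orders are of Wiberg's kind, in the IAO basis and the charges are IAO charges, at B3LYP-D3(BJ)/def2-SVP. By this count C5-N1 has made 65% of its change in bond order at the transition state, while C9-C5 has made 35% of its change in bond order. Across the pair, the two forming and breaking bonds have made 50% of their change in bond order on average. As to where the saddle point lies, the blind forecast that the transition state would be central holds: the saddle point is central.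

That leaves the height of the climb. For the energies, what follows is electronic energy at ωB97M-V/def2-TZVP on geometries from B3LYP-D3(BJ)/def2-SVP in the gas phase wherever nothing else is named, with each barrier counted from the minimum at the reactant end of the path. The calculation finds a barrier in electronic energy above the minimum at the reactant end of the path at ωB97M-V/def2-TZVP//B3LYP-D3(BJ)/def2-SVP in the gas phase that comes to 52.9 kcal/mol. The blind forecast of 22.0 kcal/mol for the barrier in electronic energy above the minimum at the reactant end of the path at ωB97M-V/def2-TZVP//B3LYP-D3(BJ)/def2-SVP in the gas phase was 30.9 kcal/mol too low.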